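In `[N-:4]=[N+:2]=[O:7].COC(=O)[C:9](CO)=[CH2:3]>>COC(=O)[C@@:9]1(CO)[N:4]=[N:2][O:7][CH2:3]1`, the substituents of the alkene all stand on one of its two carbons: C9 carries a methyl ester group and a hydroxymethyl group, while C3 is a methylene end with two hydrogens. The ester group and the hydroxymethyl group both sit directly on a reacting atom, and C3 has no group beside its hydrogens. The partner is nitrous oxide, a chain of three atoms with N2 in the centre. It is drawn with a formal negative charge on the terminal N4, a formal positive charge on N2, and an uncharged O7 at the other terminus, and it carries no substituent. Each end of this chain meets one end of the double bond. O7 bonds to the methylene carbon in a new O7-C3 bond, and N4 bonds to the substituted carbon in a new N4-C9 bond, while C3-C9 drops to a single bond and O7-N2 drops to a single bond. The product is a neutral five-membered ring in which C9 now bears N4 and C3 now bears O7.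

33 reactions that we have computed ourselves make up a card (the numbers of one class's reactions, counted together) of this reaction's class: each is, as drawn, a 1,3-dipolar cycloaddition of nitrous oxide to an alkene; these reactions all pair nitrous oxide with N-allylmaleimide, or a monosubstituted or 1,1-disubstituted alkene; of each the card counts the path that bonds the substituted carbon of the alkene to the nitrogen end of the dipole. Measured from the separated molecules, every barrier here is an electronic energy at ωB97M-V/def2-TZVP//B3LYP-D3(BJ)/def2-SVP in the gas phase. On the card the middle eight tenths of the barriers run from 27.2 kcal/mol to 31.8 kcal/mol, around a median of 28.8 kcal/mol. Estimating each member by the median of all the others gives a mean absolute error of 1.6 kcal/mol, and 73% of the members come out within two kcal/mol. Without this reaction in the count the card's median, its estimate, is 28.8 kcal/mol. This reaction's calculated barrier is 27.8 kcal/mol. Held against the range that eight in ten of the card's barriers fill, this barrier lies inside it. The estimate stands 1.0 kcal/mol too high, which is smaller than the 1.6 kcal/mol that the card errs by on the mean. At the saddle point, O7-C3 measures 1.97 Å to 2.07 Å in eight of ten of the card's reactions, 2.02 Å by the card's estimate and 1.99 Å in the calculation; N4-C9 measures 2.02 Å to 2.07 Å in eight of ten of the card's reactions, 2.05 Å by the card's estimate and 2.06 Å in the calculation.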